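`[CH2:9]=[S+:2][O-:6].C/[CH:1]=[CH:8]\C(F)(F)F`

The ring of atoms in which the bonds change has five members, C1, C9, S2, O6 and C8, and the step as drawn is `[CH2:9]=[S+:2][O-:6].C/[CH:1]=[CH:8]\C(F)(F)F>>C[C@H:1]1[CH2:9][S:2][O:6][C@H:8]1C(F)(F)F`. As drawn, from left to right, this step is a 1,3-dipolar cycloaddition of a sulfine (a thiocarbonyl oxide) to an alkene. On the left stand two separate molecules. The sulfine `[CH2:9]=[S+:2][O-:6]` is a chain of three heavy atoms: C9, a methylene end, is double-bonded to S2, and O6 is attached at S2. As drawn, S2 carries a formal positive charge and O6 a formal negative charge. The alkene `C/[CH:1]=[CH:8]\C(F)(F)F` has its double bond between C1 and C8, with the substituents drawn cis. C1 bears a methyl group and C8 a trifluoromethyl group. On the right stands a single neutral molecule, `C[C@H:1]1[CH2:9][S:2][O:6][C@H:8]1C(F)(F)F`, a saturated ring holding sulfur and oxygen as adjacent members. Two new bonds appear on the product side: C9-C1 forms between the methylene end and the methyl-bearing carbon, and O6-C8 forms between the oxygen and the carbon with the trifluoromethyl group. C9-S2 drops to a single bond, and C1-C8 drops to a single bond. The formal charges on S2 and O6 are gone from the drawing. C1 and C8 are stereocentres in the product as drawn, each with its configuration specified. A single level serves throughout, B3LYP-D3(BJ)/def2-SVP in the gas phase, for geometries and harmonic frequencies too; throughout this class two molecules become one; each reaction energy is the difference between the separate, relaxed molecules of the two sides: what the product side has, less what the reactant side has; 298.15 K, every species an ideal gas at 1 atm. This step has an electronic reaction energy of -45.8 kcal/mol; in free energy it stands at -26.7 kcal/mol: a correction of +19.1 kcal/mol. Two molecules end as one, so free motion has turned into vibration: the entropy term alone comes to +15.1 kcal/mol; the rest of the correction, +4.0 kcal/mol, is zero-point energy and thermal enthalpy. For the 22,021 computed steps of whatever class in which two molecules become one, the largest with 28 non-hydrogen atoms, the corrections centre on a median of +18.1 kcal/mol, with four in five between +16.1 kcal/mol and +19.7 kcal/mol; for a similar step of a class not counted here: add 18.1 kcal/mol to its electronic reaction energy; margin 2.0 kcal/mol. That margin comes from the classes counted, most of them cycloadditions, and does not hold for every class: many steps that join two molecules add only about 15 kcal/mol. In this class by itself 512 steps are counted: a median correction of +18.6 kcal/mol, with four in five from +17.7 kcal/mol to +19.7 kcal/mol; the step told here stands inside that range. The finer rule puts the reaction energy in free energy of a further step of the class at its electronic reaction energy plus 18.6 kcal/mol, margin 1.1 kcal/mol (how far that range reaches from its median); it is the correction's spread that the margin measures: how accurate the reaction energy is at this level is another matter. Worked on this step, the rule by the count of molecules gives -27.7 kcal/mol; computed: -26.7 kcal/mol; 1.0 kcal/mol apart, inside the count's margin of 2.0 kcal/mol. By the class's median, -45.8 kcal/mol plus 18.6 kcal/mol, the estimate for this step is -27.2 kcal/mol: a gap of 0.5 kcal/mol to the computed -26.7 kcal/mol, inside the class's margin of 1.1 kcal/mol; on this step the class's rule is the closer of the two. A basis as small as def2-SVP describes oxidised sulfur poorly. This step's electronic reaction energy is better taken from ωB97M-V/def2-TZVP, which on the same geometries gives -35.3 kcal/mol.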